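Which bonds have to be made, and which have to go, in `COC(=O)[C:9]#[N+:3][S-:4].c1cc([C:8]2=[CH:1]CCC2)co1>>COC(=O)[C:9]1=[N:3][S:4][C@@H:1]2CCC[C@:8]12c1ccoc1`?

The step drawn here, read from left to right, is a 1,3-dipolar cycloaddition of a nitrile sulfide to an alkene. C9-C8 and S4-C1 are the new bonds. C9-N3 drops to a double bond, and C8-C1 drops to a single bond.

Now take the molecules one at a time. On the left stands the nitrile sulfide, a chain of C9, N3 and S4. C9 is triple-bonded to N3 and carries a methyl ester group. N3 bears a formal positive charge and S4 a formal negative charge. Its partner is a cyclopentene whose ring double bond is C8-C1. C8 carries a furan ring, and C1 carries a hydrogen.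

On the right stands a single molecule with no formal charges. It is a bicycle of two five-membered rings that share one edge. One ring is all carbon; the other holds one sulfur and one nitrogen. The shared edge is C8-C1. At the reacting atoms, C9 now has the ester group, C8 and a double bond to N3. S4 is bonded to N3 and C1. C1 has S4, its hydrogen, C8 and a methylene group of the carbocycle. C8 has the furan ring, C9, C1 and another methylene group. C1 and C8 are both stereocentres in the product, each drawn with a defined configuration.

A reaction energy is the difference between the separate, relaxed molecules of the two sides; the geometries come from B3LYP-D3(BJ)/def2-SVP and stay the same at both levels; all energies are electronic energies in the gas phase. This step's reaction energy reads -33.8 kcal/mol at B3LYP/def2-SVP and -46.8 kcal/mol at B3LYP-D3(BJ)/def2-SVP; that is a shift of -13.0 kcal/mol. In this class, with 792 steps counted, the same change of level shifts the reaction energy by -10.1 kcal/mol in the median, by -11.9 kcal/mol to -8.1 kcal/mol in eight of ten; this step, one of those counted, lies under that span. As to a further step of the class, take 10.1 kcal/mol off its reaction energy at B3LYP/def2-SVP to estimate the one at B3LYP-D3(BJ)/def2-SVP; 2.0 kcal/mol is the margin (how far that span reaches from its median); such a margin covers the move from one level to the other and says nothing of the error left at the second. Worked on this step, -33.8 kcal/mol less 10.1 kcal/mol makes -43.9 kcal/mol; the calculation at B3LYP-D3(BJ)/def2-SVP has -46.8 kcal/mol; the two values lie 2.9 kcal/mol apart, outside the margin. For steps of this kind the more reliable ωB97M-V/def2-TZVP puts the reaction energy about 8 kcal/mol lower than B3LYP-D3(BJ)/def2-SVP does, which would make it about -55 kcal/mol for this step.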